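Bonds to keep track of in `CC[C:4](CC)([CH2:5]C(=O)C(F)(F)F)[S@@:7](C)=[O:6]>>CC[C:4](CC)=[CH:5]C(=O)C(F)(F)F.C[S:7][OH:6]`: H5-O6 is new on the product side, and H5-C5 and C4-S7 are gone. The step drawn here, read from left to right, is a sulfoxide syn elimination.

Note to self, left side first, a single molecule: `CC[C:4](CC)([CH2:5]C(=O)C(F)(F)F)[S@@:7](C)=[O:6]`. C4 carries two ethyl groups and has its other two bonds to C5 and S7. S7 is the sulfoxide sulfur, drawn with a defined configuration; besides C4 it holds a methyl group and O6, and the sulfur-oxygen bond is drawn double. C5 is a methylene carbon: H5 and a second hydrogen sit on it, and its remaining bond goes to a carbonyl carbon that also bears a trifluoromethyl group. Read along the reacting atoms, the chain runs H5, C5, C4, S7, O6, with H5 and O6 at its two ends and unbonded in the reactant.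

Right side, two molecules. The first is `CC[C:4](CC)=[CH:5]C(=O)C(F)(F)F`, a trifluoromethyl ketone with a carbon-carbon double bond next to its carbonyl group: C5-C4 rises to a double bond. In this molecule C4 has three neighbours, the two ethyl groups and C5, and C5 has one hydrogen, C4 and the carbonyl carbon. The second is `C[S:7][OH:6]`, a small molecule with a chain of methyl carbon, S7, O6 and H5. H5 passes from C5 to O6, and the sulfur-oxygen bond is drawn single here.

The energies are electronic, in the gas phase; each reaction energy is taken between the separate, relaxed molecules of the two sides; the geometries come from B3LYP-D3(BJ)/def2-SVP and stay the same at both levels. At B3LYP-D3(BJ)/def2-SVP this step's reaction energy is 7.8 kcal/mol; at ωB97M-V/def2-TZVP it is 13.3 kcal/mol, a shift of +5.5 kcal/mol. Within the class, over 87 counted steps, the same change of level shifts the reaction energy by +6.2 kcal/mol in the median, by +4.6 kcal/mol to +7.3 kcal/mol in eight of ten; this step is among those counted and lies inside that span. Given a further step of the class, its reaction energy at B3LYP-D3(BJ)/def2-SVP plus 6.2 kcal/mol stands for the one at ωB97M-V/def2-TZVP, allowing 1.6 kcal/mol, as far as that span reaches from the median; the margin tells how well the one level can stand in for the other in this class, not how accurate either is. For this step the rule yields 7.8 kcal/mol plus 6.2 kcal/mol, that is 14.0 kcal/mol, where ωB97M-V/def2-TZVP gives 13.3 kcal/mol; the two values lie 0.7 kcal/mol apart, inside the margin.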